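The bonds to make and to change are named by the atom labels in the reaction as drawn: `FC(F)[C:3]#[N+:2][S-:4].CO/[CH:8]=[CH:5]/C=O>>CO[C@@H:8]1[S:4][N:2]=[C:3](C(F)F)[C@H:5]1C=O`. As drawn, from left to right, this step is a 1,3-dipolar cycloaddition of a nitrile sulfide to an alkene.

The two bonds to make are C3-C5 and S4-C8. Each joins one end of a three-atom chain to one carbon of an alkene. That chain belongs to the nitrile sulfide `FC(F)[C:3]#[N+:2][S-:4]`: C3 is triply bonded to N2, and N2 is singly bonded to S4, with a formal plus charge on N2 and a formal minus charge on S4. Its one substituent is the difluoromethyl group on C3, and S4 carries nothing beyond N2.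

The alkene partner is `CO/[CH:8]=[CH:5]/C=O`, an aldehyde with a methoxy group at the other end of its double bond. C8 bears the methoxy group and one hydrogen; C5 bears the aldehyde group and one hydrogen. As drawn, C3 ends up on the carbon with the aldehyde group, and S4 on the carbon with the methoxy group.

Two drawn bonds change their order and stay in place. C3-N2 is a triple bond on the left and a double bond on the right. C5-C8 drops to a single bond. No bond is marked as breaking, and every atom of both molecules is still there on the right.

New in the product `CO[C@@H:8]1[S:4][N:2]=[C:3](C(F)F)[C@H:5]1C=O` is a five-membered ring of S4, N2, C3, C5 and C8. It has no formal charges, and C5 and C8 are drawn as stereocentres.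

Geometries from B3LYP-D3(BJ)/def2-SVP; on them electronic energies in the gas phase, barriers from the complex of the two partners. Counted from the separated molecules this step's barrier at M06-2X/def2-TZVP is 5.6 kcal/mol: the two first bind to a complex 7.5 kcal/mol below them, and it is from that complex that the climb to the saddle point starts; so the barriers here count from it. 13.1 kcal/mol at M06-2X/def2-TZVP, 12.1 kcal/mol at ωB97M-V/def2-TZVP: this step's barrier moves by -1.0 kcal/mol between the two. Among the 667 steps of its class computed alike the median move is -0.9 kcal/mol; between -1.5 kcal/mol and -0.3 kcal/mol lie eight of ten: this step lies inside that span. What to allow for on a next step of this class computed alike: 0.6 kcal/mol around the barrier at M06-2X/def2-TZVP with the class's median added, as in eight of ten or more of these steps. On this step itself 13.1 kcal/mol with the median added gives 12.2 kcal/mol, 0.1 kcal/mol from the 12.1 kcal/mol at ωB97M-V/def2-TZVP: within that allowance; without the median added the miss is 1.0 kcal/mol; this step is one of the 667 steps counted.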